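`CS[C:2](=[S:9])[O:8][C:7]1(C(F)(F)F)CC[CH2:6]1`

Three bonds have to be made or broken: H6-S9 forms, and H6-C6 and C7-O8 break, in the reaction `CS[C:2](=[S:9])[O:8][C:7]1(C(F)(F)F)CC[CH2:6]1>>CS[C:2]([SH:9])=[O:8].FC(F)(F)[C:7]1=[CH:6]CC1`. The step drawn here, read from left to right, is a Chugaev elimination.

The ring in the reactant `CS[C:2](=[S:9])[O:8][C:7]1(C(F)(F)F)CC[CH2:6]1` has four carbon atoms, among them the neighbours C6 and C7. C7 carries the trifluoromethyl group and O8, and C6 carries H6. O8 links C7 to C2, and C2 is double-bonded to S9 and single-bonded to a sulfur atom that bears a methyl group. So H6 is bound to the ring carbon next to the carbon that holds O8. Counted along the bonds, the chain from H6 to S9 runs through C6, C7, O8 and C2.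

The drawing has two molecules on the product side. In `CS[C:2](=[O:8])[SH:9]`, S9 carries the former H6 and the methyl-bearing sulfur stays on C2. C2-S9 drops to a single bond, and O8-C2 rises to a double bond. In `FC(F)(F)[C:7]1=[CH:6]CC1`, C7 keeps the trifluoromethyl group. C6-C7 rises to a double bond. The ring of four carbon atoms is still present in this molecule. In the calculation, the reacting atoms H6, C6, C7, O8, C2 and S9 form a ring of six atoms at the transition state.

The path needs a common footing. Here the level is B3LYP-D3(BJ)/def2-SVP in the gas phase, energies are told in electronic energy and a barrier is measured from the minimum at the reactant end of the path, save where something else is named. The charges are IAO charges and the bond orders are of Wiberg's kind, in the IAO basis.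

The bonds to watch on the climb are H6-S9, H6-C6 and C7-O8, each of them given by its length and its bond order. 25% of the way along the stretch of the path in which the bonds change, the electronic energy at B3LYP-D3(BJ)/def2-SVP in the gas phase lies 27.7 kcal/mol above the minimum at the reactant end of the path; H6-S9 measures 2.06 Å (bond order 0.10), H6-C6 measures 1.11 Å (0.82), C7-O8 measures 1.81 Å (0.64).

Where does the transition state lie? The transition state is reached at 56% of the stretch of the path in which the bonds change. How high does it stand? The calculation gives a barrier that comes to 36.6 kcal/mol in electronic energy above the minimum at the reactant end of the path at B3LYP-D3(BJ)/def2-SVP in the gas phase. Beside it stands a barrier that comes to 43.4 kcal/mol in electronic energy above the minimum at the reactant end of the path at ωB97M-V/def2-TZVP//B3LYP-D3(BJ)/def2-SVP in the gas phase. How far have the bond changes come at that point? Judged by how far the bond changes have come at the transition state, 49% on average (under 40% early, over 60% late), the transition state is central; the per cent of the stretch says where it lies on the way, which is another measure. Along the path the bonds change in one stage.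

The three bonds to read once more are H6-S9, H6-C6 and C7-O8, now on the other side of the saddle point. 98% of the way along the stretch of the path in which the bonds change, the electronic energy at B3LYP-D3(BJ)/def2-SVP in the gas phase lies 22.0 kcal/mol above the minimum at the reactant end of the path; H6-S9 measures 1.36 Å (bond order 0.91), H6-C6 measures 1.94 Å (0.05), C7-O8 measures 2.37 Å (0.04). The point at 98% of that stretch is not the path's end: its energy stands 13.0 kcal/mol above the minimum at the product end of the path. The step carries a reaction energy of 9.0 kcal/mol in electronic energy between the minima at the two ends of the path at B3LYP-D3(BJ)/def2-SVP in the gas phase.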